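`CC[S-:8].C[S+:9](C)[CH2:2]C1CC1`

Bonds to track: S8-C2 forms and C2-S9 breaks, in `CC[S-:8].C[S+:9](C)[CH2:2]C1CC1>>CC[S:8][CH2:2]C1CC1.C[S:9]C`. As drawn, from left to right, this step is a bimolecular nucleophilic substitution at an onium salt by an anion.

Reading the structures: S8 carries the negative charge and is bonded to an ethyl group. S9 carries the positive charge and holds two methyl groups plus C2. C2 is a methylene carbon joined to a carbon ring. The ring in the cation has three atoms. On the right both products are neutral: C2 ends up on S8, and S9 leaves with its two methyl groups as a molecule of its own.

What is the barrier of this step, then? One saddle point, several numbers. How high is it in bare electronic energy? What happens to it as zero-point energy, enthalpy and free energy come in? Do the treatment of low modes and the standard state move it? And from where is it counted: the separated molecules, or the complex of the two partners?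

Convention for these notes: barriers are counted from the separated molecules; unless something else is named they are given in electronic energy, in a conductor-like polarizable continuum model of acetonitrile, at ωB97M-V/def2-TZVP//B3LYP-D3(BJ)/ma-def2-SVP (with p functions on hydrogen); the geometries were optimised in that medium too.

Starting from the bare electronic energy, the step has a 13.4 kcal/mol barrier at ωB97M-V/def2-TZVP//B3LYP-D3(BJ)/ma-def2-SVP (with p functions on hydrogen) in a conductor-like polarizable continuum model of acetonitrile, in electronic energy, above the separated molecules. Next, bring in the zero-point energy of the vibrations. That count has a 12.6 kcal/mol barrier at ωB97M-V/def2-TZVP//B3LYP-D3(BJ)/ma-def2-SVP (with p functions on hydrogen) in a conductor-like polarizable continuum model of acetonitrile, in electronic energy with zero-point energy, above the separated molecules. Enthalpy is the next kind along the line. Here the step carries a 13.1 kcal/mol barrier at ωB97M-V/def2-TZVP//B3LYP-D3(BJ)/ma-def2-SVP (with p functions on hydrogen) in a conductor-like polarizable continuum model of acetonitrile, in enthalpy, above the separated molecules. Then free energy, with every vibration harmonic. The step now stands at a 22.8 kcal/mol barrier at ωB97M-V/def2-TZVP//B3LYP-D3(BJ)/ma-def2-SVP (with p functions on hydrogen) in a conductor-like polarizable continuum model of acetonitrile, in free energy (harmonic, 1 atm), above the separated molecules.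

Low modes are the next thing to change. In this treatment the entropy of each vibration is taken between that of a harmonic oscillator and that of a free rotor, closer to the rotor the softer the vibration, while all other vibrational terms stay harmonic. That treatment yields a 24.1 kcal/mol barrier at ωB97M-V/def2-TZVP//B3LYP-D3(BJ)/ma-def2-SVP (with p functions on hydrogen) in a conductor-like polarizable continuum model of acetonitrile, in free energy (low modes after Grimme, 1 atm), above the separated molecules.

Last item in this line is the standard state, which both free energies carry. For the harmonic version the step has a 20.9 kcal/mol barrier at ωB97M-V/def2-TZVP//B3LYP-D3(BJ)/ma-def2-SVP (with p functions on hydrogen) in a conductor-like polarizable continuum model of acetonitrile, in free energy (harmonic, 1 M), above the separated molecules. For the low-mode version it has a 22.2 kcal/mol barrier at ωB97M-V/def2-TZVP//B3LYP-D3(BJ)/ma-def2-SVP (with p functions on hydrogen) in a conductor-like polarizable continuum model of acetonitrile, in free energy (low modes after Grimme, 1 M), above the separated molecules.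

All of that counts from the separated molecules. The partners can also meet first and form a complex, and that minimum at the reactant end is a second place to start. Counted from there, the step has a 21.5 kcal/mol barrier at ωB97M-V/def2-TZVP//B3LYP-D3(BJ)/ma-def2-SVP (with p functions on hydrogen) in a conductor-like polarizable continuum model of acetonitrile, in electronic energy, above the complex of the two partners. Free energy from this zero gives a 19.9 kcal/mol barrier at ωB97M-V/def2-TZVP//B3LYP-D3(BJ)/ma-def2-SVP (with p functions on hydrogen) in a conductor-like polarizable continuum model of acetonitrile, in free energy (harmonic, 1 M), above the complex of the two partners.

How far apart do the two zeros lie? Counted from the complex of the two partners the barrier in electronic energy at B3LYP-D3(BJ)/ma-def2-SVP (with p functions on hydrogen) in a conductor-like polarizable continuum model of acetonitrile is 7.5 kcal/mol higher than counted from the separated molecules. One caution: in a basis of this size each partner borrows the other's basis functions once the two are close, which lowers the complex and the transition state by a few kcal/mol against the separated molecules (basis-set superposition).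

Now where the step leads. The step has a reaction energy of -24.5 kcal/mol at B3LYP-D3(BJ)/ma-def2-SVP (with p functions on hydrogen) in a conductor-like polarizable continuum model of acetonitrile, in electronic energy, between the minima at the two ends of the path. The step shows a reaction energy of -26.1 kcal/mol at ωB97M-V/def2-TZVP//B3LYP-D3(BJ)/ma-def2-SVP (with p functions on hydrogen) in a conductor-like polarizable continuum model of acetonitrile, in electronic energy, between the minima at the two ends of the path.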